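`Cl[B:5](Cl)[CH2:3]/[CH:9]=[CH:2]/c1ccncc1>>Cl[B:5](Cl)[C@@H:2](c1ccncc1)[CH:9]=[CH2:3]`

`C[Si](C)(C)/[CH:2]=[CH:9]/[CH2:3][B:5](Cl)Cl>>C[Si](C)(C)[C@H:2]([CH:9]=[CH2:3])[B:5](Cl)Cl`

The pair shown is made of two reactions of a single class: from left to right as drawn, a 1,3-borotropic shift of an allylboron compound each time.

Both the 4-pyridyl member and the trimethylsilyl member are built on one core: a boron atom, B5, carrying two chlorine atoms, and a chain of three carbons, C3, C9 and C2. On the left-hand side of each reaction, B5 is bonded to the methylene carbon C3, C3 is joined by a single bond to C9, and C9 is joined by a double bond, drawn trans, to C2. The right-hand side has a B5-C2 bond that the left-hand side lacks, and the B5-C3 bond is gone. C3-C9 rises to a double bond, with C3 now a terminal methylene, and C9-C2 drops to a single bond. C2 is drawn as a stereocentre on the right-hand side. The one group changed is the substituent on C2: a pyridine ring attached through the carbon opposite its nitrogen in the 4-pyridyl member, and a trimethylsilyl group attached through silicon in the trimethylsilyl member. On each side this group stands directly on an atom whose bonds change: on the left-hand side on the alkene carbon away from boron, on the right-hand side on the carbon that holds B5.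

Either member's reaction energy is a difference between the reactant and the product, each at its lowest located minimum: right-hand side less left-hand side; neither kind of energy has structures of its own: structures and harmonic frequencies are those of B3LYP-D3(BJ)/def2-SVP; two reaction energies within 1.0 kcal/mol of each other are too close to call; otherwise the more negative one is named as the lower; the level B3LYP-D3(BJ)/def2-SVP and the gas phase are common to the four reaction energies; each free energy is that of ideal gases at 1 atm and 298.15 K.

In electronic energy the reaction energy of the 4-pyridyl member is 6.0 kcal/mol and that of the trimethylsilyl member -5.6 kcal/mol; the trimethylsilyl member's reaction energy is the lower of the two, by 11.6 kcal/mol.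

Taken in free energy, the reaction energy is 6.4 kcal/mol in the 4-pyridyl member's case and -3.7 kcal/mol in the trimethylsilyl member's; the two differ by 10.1 kcal/mol, with the trimethylsilyl member the lower.

The trimethylsilyl member's reaction energy less the 4-pyridyl member's equals the energy of an exchange on paper, in which the trimethylsilyl member's reaction runs forwards and the 4-pyridyl member's backwards.

The shifts from electronic energy to free energy are +0.4 kcal/mol (the 4-pyridyl member) and +1.9 kcal/mol (the trimethylsilyl member); the difference between the two changes by 1.5 kcal/mol, from -11.6 kcal/mol to -10.1 kcal/mol.

Within the class (88 counted pairs from 89 reactions), by size, reaction energies shift by 0.7 kcal/mol in the median and differences change by 1.5 kcal/mol; eight in ten differences change by no more than 2.0 kcal/mol; ranking is possible in electronic energy for 69 pairs: in free energy the ranking comes out the same in 63, opposite in none, too close to call in 6; that count includes this pair.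

In the case of one more pair from this class, take the difference as it stands in electronic energy and use that value in free energy: eight pairs out of ten stay within 2.0 kcal/mol; in 63 of the 69 ranked pairs the lower member stays the same; for a single reaction energy the median shift, 0.7 kcal/mol, is not above the 1.5 kcal/mol by which a difference changes; agreement between the two settings is counted; the accuracy of the harmonic treatment is a separate matter.

Held against that rule, this pair's difference changes by 1.5 kcal/mol, within the rule's 2.0 kcal/mol; the ranking is the same both times: the trimethylsilyl member lies lower in electronic energy and in free energy.

How often such an estimate holds was counted on some computed cases of the class; for further cases it may hold less often.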